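`C[N+:1](C)([C@@H:3](c1ccccc1Cl)[CH:4]=[CH2:8])[O-:9]>>C[N:1](C)[O:9][CH2:8]/[CH:4]=[CH:3]\c1ccccc1Cl`

`CC(C)[C@@H:3]([CH:4]=[CH2:8])[N+:1](C)(C)[O-:9]>>CC(C)/[CH:3]=[CH:4]\[CH2:8][O:9][N:1](C)C`

Read from left to right, both reactions drawn here are of one class: each is a [2,3]-Meisenheimer rearrangement of an allylic amine oxide.

The working part is the same in the 2-chlorophenyl member and the isopropyl member. Each molecule is an allylic amine oxide: the nitrogen N1 carries two methyl groups, the oxide oxygen O9 and the carbon C3. As drawn, N1 has a formal plus charge and O9 a formal minus charge. C3 carries one hydrogen and a vinyl group, in which C4 is double-bonded to the terminal carbon C8.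

In both reactions, C8-O9 forms and C3-N1 breaks. C4-C3 rises to a double bond and C8-C4 drops to a single bond.

The one group that is changed stands on C3. It is a benzene ring with a chlorine on the ring carbon next to the point of attachment in the 2-chlorophenyl member, and a branched three-carbon group in the isopropyl member. C3 is itself a reacting atom: it gives up its bond to N1. The group is therefore attached directly to the carbon that breaks away from nitrogen, and C3 lies two bonds from C8.

Each product is an uncharged open-chain hydroxylamine ether. Its dimethylamino nitrogen N1 is bonded to O9, O9 is bonded to C8, and the changed group stands on the alkene carbon C3.

At 1.0 kcal/mol or less a gap counts as too close to call; all barriers here come from one level, B3LYP-D3(BJ)/def2-SVP, in the gas phase; both kinds of energy rest on the geometries computed at B3LYP-D3(BJ)/def2-SVP, and the harmonic frequencies are computed there too; the two barriers have the same kind of zero: the reactant at its lowest located minimum; for the free energies every molecule counts as an ideal gas at 1 atm and 298.15 K.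

The 2-chlorophenyl member comes to a barrier of 10.2 kcal/mol in electronic energy, the isopropyl member to one of 15.0 kcal/mol: the two lie 4.8 kcal/mol apart, and the 2-chlorophenyl member has the lower barrier.

The barriers in free energy are 10.4 kcal/mol for the 2-chlorophenyl member and 13.7 kcal/mol for the isopropyl member; the gap is 3.3 kcal/mol, and the lower barrier is the 2-chlorophenyl member's.

Between electronic energy and free energy the two barriers move by +0.2 kcal/mol (the 2-chlorophenyl member) and -1.3 kcal/mol (the isopropyl member); the gap, the isopropyl member's barrier less the 2-chlorophenyl member's, goes from +4.8 kcal/mol to +3.3 kcal/mol: a move of 1.5 kcal/mol.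

With 196 pairs of 103 reactions of this class counted, by size, the median move is 1.2 kcal/mol for a barrier and 0.6 kcal/mol for a gap, and eight gaps of ten move by 1.0 kcal/mol or less; the order that is called in electronic energy, in 110 pairs, stands in free energy in 94, is turned round in none and is too close to call in 16; the class's count takes in this pair too.

Should a further pair of this class come up, the gap in free energy is estimated as the gap in electronic energy, plus or minus 1.0 kcal/mol in eight cases of ten; the barriers themselves move at least twice as far: 1.2 kcal/mol in the median against 0.6 kcal/mol; these numbers are on the change of the kind of energy alone, not on how true the harmonic treatment is.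

With 1.5 kcal/mol, the move of this pair's gap lies beyond the allowance of 1.0 kcal/mol; the 2-chlorophenyl member has the lower barrier in electronic energy and in free energy alike: the order holds.

How often such an estimate holds was counted on some computed cases of the class; for further cases it may hold less often.

Outside that comparison, on the same geometries, the more reliable ωB97M-V/def2-TZVP gives electronic barriers of 20.1 kcal/mol for the 2-chlorophenyl member and 25.3 kcal/mol for the isopropyl member.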